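Which bonds have to be made in this reaction, and between which labelled atoms? Here is the reaction as drawn: `CO[C:3](C)=[C:8]=O.C1C[CH:9]=[CH:4]1>>CO[C@:3]1(C)[C:8](=O)[C@H:4]2CC[C@@H:9]12`. The step drawn here, read from left to right, is a [2+2] cycloaddition of a ketene with an alkene to a cyclobutanone. Two bonds form: C3-C9 and C8-C4. C3-C8 drops to a single bond, and C4-C9 drops to a single bond. What do you find on these atoms in the reactants? In the ketene, `CO[C:3](C)=[C:8]=O`, C3 carries a methoxy group and a methyl group and is double-bonded to C8, and C8 also holds the ketene oxygen by a double bond. The alkene is cyclobutene, `C1C[CH:9]=[CH:4]1`: C4 and C9 are its two doubly bonded ring carbons, each with one hydrogen, and two methylene carbons complete its four-membered ring. And the product? A new four-membered ring of C3, C8, C4 and C9 shares the C4-C9 edge with the ring of the cyclobutene. C3 now bears the methoxy group, the methyl group, C8 and C9; C8 is a ketone carbon between C3 and C4; C4 and C9 each bear one hydrogen.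

On geometries from B3LYP-D3(BJ)/def2-SVP throughout: electronic energies in the gas phase, with barriers from the separated molecules. Between B3LYP/def2-SVP and B3LYP-D3(BJ)/def2-SVP this step's barrier moves by -6.7 kcal/mol: from 10.5 kcal/mol to 3.8 kcal/mol. Eight of ten of the 76 steps of its class computed alike show a move between -7.0 kcal/mol and -5.2 kcal/mol, with a median of -6.1 kcal/mol: this step lies inside that span. The barrier at B3LYP/def2-SVP with the class's median added came within 0.9 kcal/mol of the barrier at B3LYP-D3(BJ)/def2-SVP in eight of ten or more of these steps: allow for as much on a next step of the class. This step's own barriers, 10.5 kcal/mol at B3LYP/def2-SVP and 3.8 kcal/mol at B3LYP-D3(BJ)/def2-SVP, differ by 6.7 kcal/mol; once the median is added the distance is 0.6 kcal/mol (the sum: 4.4 kcal/mol): within the allowance. This step belongs to the 76 steps counted.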